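The ring of reacting atoms at the saddle point of this step has six members, in the reaction `[H]/[N:4]=[CH:7]/C=C.C=[C:1](C)[CH2:3][NH2:9]>>[NH:9]=[CH2:3].C=C[CH:7]([NH2:4])[C:1](=C)C`. In this step, as in every member of its class, a carbon-carbon bond forms, a hydrogen-nitrogen bond forms, a carbon-carbon bond breaks, a hydrogen-nitrogen bond breaks, a carbon-nitrogen single bond becomes a double bond and a carbon-nitrogen double bond becomes a single bond; the members are steps that start from two molecules, all from a public data set and recomputed here. Membership goes by the changing bonds and by which of them share an atom, not by what else the molecules bear; the largest member has 10 non-hydrogen atoms. One reactant is an unsaturated imine: N4 carries one hydrogen and is doubly bonded to C7, and C7 carries one hydrogen and a vinyl group. The other is a primary amine: N9 carries two hydrogens, H9 among them, and is singly bonded to the methylene carbon C3, and C3 is joined to C1, an alkene carbon that bears a methyl group and a terminal methylene. Of the six reacting atoms, C1, C3, N9 and H9 belong to the amine, and N4 and C7 to the imine. Between the two nitrogens, N9-H9 breaks and H9-N4 forms. Between the carbons, C3-C1 breaks and C1-C7 forms. C3-N9 rises to a double bond, and C7-N4 drops to a single bond. The products are methanimine, with C3 carrying two hydrogens and N9 one, and a new primary amine, in which C7 bears the amino group of N4, the vinyl group, one hydrogen and the new bond to C1. Measured from the separated molecules, the two barriers share one level, B3LYP-D3(BJ)/def2-SVP in the gas phase, which also gave geometries and harmonic frequencies; in this class two molecules meet at the saddle point. To the electronic barrier is added the change in zero-point energy, the energy that a molecule's vibrations keep even at absolute zero. -1.4 kcal/mol: that is the correction of this step, whose barrier is 63.0 kcal/mol in electronic energy and 61.6 kcal/mol with zero-point energy. In the 91 steps counted for this class the median correction is -1.6 kcal/mol, four in five from -3.0 kcal/mol to -0.1 kcal/mol; this step's correction lies inside that range. The rule to carry over: electronic barrier less 1.6 kcal/mol gives the barrier with zero-point energy, within 1.5 kcal/mol for at least four in five counted steps. Tried on this step: 63.0 kcal/mol with 1.6 kcal/mol taken off comes to 61.4 kcal/mol; the calculation gives 61.6 kcal/mol: 0.2 kcal/mol off, inside the margin. For steps of this kind the more reliable ωB97M-V/def2-TZVP puts the electronic barrier about 12 kcal/mol higher than B3LYP-D3(BJ)/def2-SVP does, which would make it about 75 kcal/mol for this step.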